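The bonds to be made and broken can be read from the reaction as drawn: `C[C:9](C)=[S+:3][O-:2].C[C:7]#[C:8]c1cccc(C#N)c1>>C[C:9]1(C)[S:3][O:2][C:7](C)=[C:8]1c1cccc(C#N)c1`. As drawn, from left to right, this step is a 1,3-dipolar cycloaddition of a sulfine (a thiocarbonyl oxide) to an alkyne. Two bonds form, C9-C8 and O2-C7, and no bond breaks; the other changes are changes of bond order between atoms that stay joined. C9-S3, a double bond in the sulfine, drops to a single bond. C8-C7, a triple bond in the alkyne, drops to a double bond. The sulfur-oxygen bond is drawn as a single bond on both sides. In the sulfine `C[C:9](C)=[S+:3][O-:2]` the three reacting atoms form a chain, C9, S3 and O2, with sulfur in the middle. C9 is the carbon end and bears two methyl groups. S3 carries a formal positive charge and O2, the oxygen end, a formal negative charge. The alkyne `C[C:7]#[C:8]c1cccc(C#N)c1` has no hydrogen on either triply bonded carbon. C7 bears a methyl group. C8 bears a benzene ring, and that ring carries a cyano group meta to the alkyne. The benzene ring and the cyano group are drawn unchanged on both sides. The carbon end C9 joins the aryl-bearing C8, and the oxygen end O2 joins the methyl-bearing C7. The product `C[C:7]1=[C:8](c2cccc(C#N)c2)[C:9](C)(C)[S:3][O:2]1` is a neutral five-membered ring of C9, S3, O2, C7 and C8. Its C9 is a saturated carbon bearing two methyl groups, and its sulfur and oxygen carry no formal charge. Barriers from the separated molecules, in electronic energy, in the gas phase, on geometries optimised at B3LYP-D3(BJ)/def2-SVP. The barrier of this step: 12.2 kcal/mol at B3LYP-D3(BJ)/def2-SVP; 22.6 kcal/mol at ωB97M-V/def2-TZVP; the move, +10.4 kcal/mol. In its class, 511 steps computed alike, the same change comes to +10.6 kcal/mol in the median and to between +9.5 kcal/mol and +11.7 kcal/mol in eight of ten: this step lies inside that span. What to allow for on a next step of this class computed alike: 1.1 kcal/mol around the barrier at B3LYP-D3(BJ)/def2-SVP with the class's median added, as in eight of ten or more of these steps. On this step itself 12.2 kcal/mol with the median added gives 22.8 kcal/mol, 0.2 kcal/mol from the 22.6 kcal/mol at ωB97M-V/def2-TZVP: within that allowance.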